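The question: what barrier and what reaction energy does the step `FC(F)(F)[C:7]([CH:3]=[CH2:8])=[CH2:1].CCC(=O)/[CH:5]=[CH:4]\C>>CCC(=O)[C@H:5]1[CH2:1][C:7](C(F)(F)F)=[CH:3][CH2:8][C@H:4]1C` show at each of three levels of theory?

Two bonds have to be made, C8-C4 and C1-C5. None is broken outright: C7-C1 and C4-C5 each drop to a single bond, C8-C3 drops to a single bond, and C3-C7 rises to a double bond. As drawn, from left to right, this step is a Diels-Alder reaction. The diene carries the trifluoromethyl group on C7, and the partner carries the propanoyl group on C5 and a methyl group on C4. The drawn product holds a ring of six carbons: C1, C7, C3, C8, C4 and C5.

The saddle point and the minima on both sides were optimised at B3LYP-D3(BJ)/def2-SVP. At the saddle point the reacting atoms form a ring of six atoms, and the shape is endo, with the propanoyl group as the reference group. It is also s-cis: the carbonyl group on C5 has its oxygen on the same side of its bond to C5 as the double bond C4-C5.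

How high is the barrier at the geometry's own level? What do the two single-point levels give on those structures? How large is each shift?

Here the level is B3LYP-D3(BJ)/def2-SVP in the gas phase, energies are told in electronic energy and a barrier is measured from the separated molecules, save where something else is named. The calculation at the geometry's own level yields a 10.6 kcal/mol barrier at B3LYP-D3(BJ)/def2-SVP in the gas phase, in electronic energy, above the separated molecules. The first single-point level gives a 17.2 kcal/mol barrier at ωB97M-V/def2-TZVP//B3LYP-D3(BJ)/def2-SVP in the gas phase, in electronic energy, above the separated molecules. The second single-point level comes to an 18.5 kcal/mol barrier at ωB97X-D/def2-TZVP//B3LYP-D3(BJ)/def2-SVP in the gas phase, in electronic energy, above the separated molecules.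

Now the reaction energies, taken in the same order. The geometry's own level yields a reaction energy of -47.0 kcal/mol at B3LYP-D3(BJ)/def2-SVP in the gas phase, in electronic energy, between the separate, relaxed molecules of the two sides. The first single-point level gives a reaction energy of -48.3 kcal/mol at ωB97M-V/def2-TZVP//B3LYP-D3(BJ)/def2-SVP in the gas phase, in electronic energy, between the separate, relaxed molecules of the two sides. The second comes to a reaction energy of -47.8 kcal/mol at ωB97X-D/def2-TZVP//B3LYP-D3(BJ)/def2-SVP in the gas phase, in electronic energy, between the separate, relaxed molecules of the two sides.

That leaves the shifts against the geometry's own level. In electronic energy in the gas phase, the change from B3LYP-D3(BJ)/def2-SVP to ωB97M-V/def2-TZVP//B3LYP-D3(BJ)/def2-SVP raises the barrier, counted from the separated molecules, by 6.6 kcal/mol. For the second single-point level, in electronic energy in the gas phase, the change from B3LYP-D3(BJ)/def2-SVP to ωB97X-D/def2-TZVP//B3LYP-D3(BJ)/def2-SVP raises the barrier, counted from the separated molecules, by 7.9 kcal/mol.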